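For the molecule `C[N+:5]([B-:4](F)(F)[CH2:2][C:1](c1c(F)c(F)c(F)c(F)c1F)=[CH2:3])=[CH2:9]`, which path of the allyl shift, over the chair or over the boat, has the smaller barrier, and in what do the two transition states differ?

The ring of atoms in which the bonds change has six members: C3, C1, C2, B4, N5 and C9. Going along them in the drawn reactant, the methylene end C3 is double-bonded to C1, C1 carries the pentafluorophenyl group and is joined to C2, and C2 is joined to B4. B4 carries two fluorines and a formal negative charge and is joined to N5, and N5 carries a methyl group, a formal positive charge and a double bond to C9. As drawn, these six atoms form an open chain, and a link between its two ends, C3 and C9, is what closes the ring. The fluorines, the methyl group and the pentafluorophenyl group stand outside the ring.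

The whole change as drawn is `C[N+:5]([B-:4](F)(F)[CH2:2][C:1](c1c(F)c(F)c(F)c(F)c1F)=[CH2:3])=[CH2:9]>>C[N:5]([B:4](F)F)[CH2:9][CH2:3][C:1](c1c(F)c(F)c(F)c(F)c1F)=[CH2:2]`. C3-C9 forms and C2-B4 breaks. C1-C2 rises to a double bond, while C3-C1 drops to a single bond and N5-C9 drops to a single bond. The allyl unit leaves boron through C2 and reaches C9 through C3. The product, `[CH2:2]=[C:1]([CH2:3][CH2:9][N:5](C)[B:4](F)F)c1c(F)c(F)c(F)c(F)c1F`, has a neutral nitrogen joined to C9 and to a boron with two fluorines, and both formal charges are gone.

Both paths form and break these same bonds, from the same reactant to the same product. They go by different names. Over the chair, the six atoms at the saddle point lie roughly as in the chair form of cyclohexane; over the boat, they lie roughly as in its boat form. What is open can be put as questions. How far has the breaking bond come at each saddle point? How high is each barrier? And what sets the two saddle points apart?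

The bond orders are of Wiberg's kind, in the IAO basis and the charges are IAO charges, at B3LYP-D3(BJ)/def2-SVP. Start with the bond that must break. C2-B4 has made 39% of its change in bond order at the transition state of the allyl shift over the boat path. Turning to the other ring shape, C2-B4 has made 29% of its change in bond order at the transition state of the allyl shift over the chair path.

Now the heights of the two saddle points. What follows is electronic energy at ωB97M-V/def2-TZVP on geometries from B3LYP-D3(BJ)/def2-SVP in the gas phase, with each barrier counted from the reactant at its lowest located minimum, wherever nothing else is named. Set side by side, going from the allyl shift over the chair path to the allyl shift over the boat path raises the barrier in electronic energy above the reactant at its lowest located minimum at ωB97M-V/def2-TZVP//B3LYP-D3(BJ)/def2-SVP in the gas phase by 8.9 kcal/mol, from 11.1 kcal/mol to 20.0 kcal/mol. For the question as set, the allyl shift over the chair path is favoured over the allyl shift over the boat path, of the paths computed.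

What of the far end of each path? In the calculation, the reaction energy in electronic energy between the reactant and the product, each at its lowest located minimum at ωB97M-V/def2-TZVP//B3LYP-D3(BJ)/def2-SVP in the gas phase on the allyl shift over the chair path, -23.2 kcal/mol, and that on the allyl shift over the boat path, -22.9 kcal/mol, are about the same. Turning to the saddle points themselves, the two paths are about the same in the share of its change in bond order that C3-C9 has made, the charge on C3, the charge on C2, the charge on B4 and the charge on C9, all at the transition state. At which saddle point has the breaking bond C2-B4 come further? The share of its change in bond order that C2-B4 has made at the transition state of the allyl shift over the chair path, 29%, is smaller than that at the transition state of the allyl shift over the boat path, 39%.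

One last reading comes from the method of the geometries themselves. There, the barrier in electronic energy above the reactant at its lowest located minimum at B3LYP-D3(BJ)/def2-SVP in the gas phase on the allyl shift over the boat path, 15.4 kcal/mol, is higher than that on the allyl shift over the chair path, 7.1 kcal/mol.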